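Which bonds have to be made, and which have to change, in `C1CC1[C:4]([CH:6]=[CH2:7])=[CH2:8].FC[CH:2]=[O:5]>>FC[C@H:2]1[CH2:8][C:4](C2CC2)=[CH:6][CH2:7][O:5]1`? Two bonds form, C8-C2 and C7-O5. C8-C4 drops to a single bond, C6-C7 drops to a single bond, C2-O5 drops to a single bond, and C4-C6 rises to a double bond. As drawn, from left to right, this step is a hetero-Diels-Alder reaction of a diene with a heterodienophile.

What can be read off the drawing alone? C8 is a methylene end bonded to C4, and C4 carries the cyclopropyl ring. C7 is the other methylene end, bonded to C6. C2 is the aldehyde carbon and carries the fluoromethyl group. The product is a six-membered ring of C2, C8, C4, C6, C7 and O5, with the cyclopropyl ring still on C4.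

That leaves two things open. How high is the saddle point between these two sides? And what happens to that height when the level changes? The saddle point has the exo shape, with the reacting atoms in a ring of six atoms. It and the minima on both sides were optimised at B3LYP-D3(BJ)/def2-SVP, and every other level here is a single point on those structures.

A barrier is a barrier at some level, and that level has to be named. Energies are given in electronic energy at B3LYP-D3(BJ)/def2-SVP in the gas phase and a barrier is counted from the separated molecules, unless something else is named.

What does a change of level do, then? PBE0-D3(BJ)/def2-TZVP brings another functional and another basis set. In electronic energy in the gas phase, the change from B3LYP-D3(BJ)/def2-SVP to PBE0-D3(BJ)/def2-TZVP//B3LYP-D3(BJ)/def2-SVP raises the barrier, counted from the separated molecules, by 1.1 kcal/mol. ωB97X-D/def2-SVP brings another functional on the basis set of the geometry's own level. In electronic energy in the gas phase, the change from B3LYP-D3(BJ)/def2-SVP to ωB97X-D/def2-SVP//B3LYP-D3(BJ)/def2-SVP raises the barrier, counted from the separated molecules, by 3.8 kcal/mol.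

A shift is only a difference, so what are the barriers themselves? Keeping the structures of the saddle point and of the minima on both sides as B3LYP-D3(BJ)/def2-SVP gave them, the barrier in electronic energy above the separated molecules in the gas phase is 14.4 kcal/mol at B3LYP-D3(BJ)/def2-SVP, 15.5 kcal/mol at PBE0-D3(BJ)/def2-TZVP and 18.2 kcal/mol at ωB97X-D/def2-SVP.

One more thing has to be known: what separates the two ends of the step? The calculation gives a reaction energy that comes to -32.0 kcal/mol in electronic energy between the separate, relaxed molecules of the two sides at B3LYP-D3(BJ)/def2-SVP in the gas phase. Next comes a reaction energy that comes to -34.6 kcal/mol in electronic energy between the separate, relaxed molecules of the two sides at PBE0-D3(BJ)/def2-TZVP//B3LYP-D3(BJ)/def2-SVP in the gas phase. The third entry is a reaction energy that comes to -37.1 kcal/mol in electronic energy between the separate, relaxed molecules of the two sides at ωB97X-D/def2-SVP//B3LYP-D3(BJ)/def2-SVP in the gas phase.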